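What is the barrier of this step, and which number do I mean when I say "the barrier"?

Let us take the groups around the reacting atoms in the step as drawn, `CC[SiH2:4][O:8]/[CH:9]=[CH:5]\[C:3](C)=[O:6]>>CC[SiH2:4][O:6]/[C:3](C)=[CH:5]\[CH:9]=[O:8]`. On the left, Si4 carries an ethyl group and two hydrogens, and it sits on O8. O8 stands on C9, C9 is double-bonded to C5, and C5 is joined to C3. C3 carries a methyl group and a double bond to O6. On the right, Si4 sits on O6, and C9 ends in a carbonyl group with O8.

So the drawing tells you what has to change. The O8-Si4 bond breaks and the O6-Si4 bond forms. C3-C5 and C9-O8 each rise to a double bond, while O6-C3 and C5-C9 each drop to a single bond.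

As drawn, from left to right, this step is a 1,5-shift of a silyl group between the two oxygens of a silyl enol ether of a 1,3-dicarbonyl compound.

Now think about what one might guess from the structures. The forecaster reasoned that silicon would tolerate a five-coordinate arrangement with both oxygens bound. It reasoned that the two hydrogens on Si4 would leave the silicon small and electrophilic. The forecaster concluded that the shift should be easy. For the two ends of the path, the forecaster expected the methyl group on the product's carbon-carbon double bond to help the product somewhat. The forecaster thought a ketone carbonyl stronger than an aldehyde carbonyl. It judged the loss of the ketone carbonyl to outweigh that gain. The forecaster concluded that the product should lie above the reactant.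

Now for the numbers. For everything from here on, energies are given in electronic energy at ωB97M-V/def2-TZVP//B3LYP-D3(BJ)/def2-SVP in the gas phase, unless something else is named, and a barrier is counted from the minimum at the reactant end of the path. The saddle point stands at a barrier of 5.9 kcal/mol in electronic energy above the minimum at the reactant end of the path at ωB97M-V/def2-TZVP//B3LYP-D3(BJ)/def2-SVP in the gas phase. The blind forecast of 16.0 kcal/mol for the barrier in electronic energy above the minimum at the reactant end of the path at ωB97M-V/def2-TZVP//B3LYP-D3(BJ)/def2-SVP in the gas phase came out 10.1 kcal/mol too high.

That is one number for one saddle point, and the same structures carry others. On the geometries optimised at B3LYP-D3(BJ)/def2-SVP, the saddle point's and those of the minima on both sides, the barrier in electronic energy above the minimum at the reactant end of the path in the gas phase comes to 5.9 kcal/mol at B3LYP-D3(BJ)/def2-SVP, 4.8 kcal/mol at PBE0-D3(BJ)/def2-TZVP, 7.0 kcal/mol at ωB97X-D/def2-TZVP and 5.9 kcal/mol at ωB97M-V/def2-TZVP. Set against B3LYP-D3(BJ)/def2-SVP, PBE0-D3(BJ)/def2-TZVP//B3LYP-D3(BJ)/def2-SVP lowers the barrier, counted from the minimum at the reactant end of the path, by 1.1 kcal/mol, both in electronic energy in the gas phase.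

What remains is where the step leads. The step has a reaction energy in electronic energy between the minima at the two ends of the path at ωB97M-V/def2-TZVP//B3LYP-D3(BJ)/def2-SVP in the gas phase that comes to 0.9 kcal/mol. The blind forecast of 1.5 kcal/mol for the reaction energy in electronic energy between the minima at the two ends of the path at ωB97M-V/def2-TZVP//B3LYP-D3(BJ)/def2-SVP in the gas phase came out 0.6 kcal/mol too high, which counts as a hit. The same step has a reaction energy in electronic energy between the minima at the two ends of the path at B3LYP-D3(BJ)/def2-SVP in the gas phase that comes to 0.4 kcal/mol.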